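The bonds to make and break in `C[N+:7](C)([O-:4])[CH2:2][C:1]#[C:5]C1OCCO1>>C[N:7](C)[O:4][C:5](C1OCCO1)=[C:1]=[CH2:2]` are C5-O4, which forms, and C2-N7, which breaks. The step drawn here, read from left to right, is a [2,3] shift of propargylamine N-oxides to O-allenyl hydroxylamines.

What does the reactant hold at these atoms? In `C[N+:7](C)([O-:4])[CH2:2][C:1]#[C:5]C1OCCO1`, N7 bears a formal positive charge and O4, bonded to it, a formal negative charge. N7 also carries two methyl groups and the methylene carbon C2. C2 is bonded to the alkyne carbon C1, and a triple bond joins C1 to C5.

What stands on C5? It carries a five-membered ring with two oxygen atoms, attached through the ring carbon between those oxygens. That carbon bears one hydrogen.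

What does the product look like? In `[CH2:2]=[C:1]=[C:5]([O:4][N:7](C)C)C1OCCO1`, no atom bears a formal charge. O4 is bonded to both N7 and C5, and C2 is a terminal methylene. C1-C2 rises to a double bond, and C5-C1 is drawn double where the reactant has a triple bond. C1 stands between two double bonds, in an allene whose other end, C5, bears O4 and the ring.

A solvent model enters by single points alone, on the geometries optimised in the gas phase; all barriers rest on electronic energies from B3LYP-D3(BJ)/def2-SVP; as its zero a barrier has the reactant at its lowest located minimum. In the gas phase this step's barrier is 11.4 kcal/mol; in a conductor-like polarizable continuum model of acetonitrile it is 15.3 kcal/mol, and the shift is +3.9 kcal/mol. With 36 steps of this class counted, the median of the shifts is +2.7 kcal/mol, and +1.8 kcal/mol to +4.4 kcal/mol is the span of eight in ten; this step belongs to those counted and lies within that span. For a further step that belongs to this class, the barrier in the gas phase plus 2.7 kcal/mol serves as the estimate of the one in the conductor-like model of acetonitrile, the margin being 1.7 kcal/mol (so far does the span reach from its median); no error of a continuum model is in that margin, only the spread of the shift; at 1.7 kcal/mol the margin is over half of the median's 2.7 kcal/mol: the rule says which way the barrier shifts rather than how far. For the step at hand, 11.4 kcal/mol plus 2.7 kcal/mol gives 14.1 kcal/mol, while the conductor-like model of acetonitrile gives 15.3 kcal/mol, a distance of 1.2 kcal/mol, inside the margin; had nothing been added, 3.9 kcal/mol would lie between the two. B3LYP-D3(BJ)/def2-SVP puts this step's gas-phase barrier too low: on the same geometries ωB97M-V/def2-TZVP gives 20.7 kcal/mol.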